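Question: for the reaction `Fc1cccc([C:9]#[N+:5][S-:3])c1.C[C:7]#[C:8]Br>>C[c:7]1[s:3][n:5][c:9](-c2cccc(F)c2)[c:8]1Br`, what shape does the path have, where does its transition state lie, and how do the two new bonds share the change?

Two bonds form, C9-C8 and S3-C7, and no bond breaks as drawn. C9-N5 is drawn as a triple bond in `Fc1cccc(C#[N+][S-])c1`, and C8-C7 is drawn as a triple bond in `CC#CBr`. Both stand inside the ring of the product `Cc1snc(-c2cccc(F)c2)c1Br`. As drawn, from left to right, this step is a 1,3-dipolar cycloaddition of a nitrile sulfide to an alkyne.

Reading the reactants atom by atom, `Fc1cccc([C:9]#[N+:5][S-:3])c1` holds the chain C9, N5, S3, with the fluorophenyl group on C9, a formal positive charge on N5 and a formal negative charge on S3. In `C[C:7]#[C:8]Br`, C7 carries the methyl group and C8 carries the bromine. The product carries no formal charges and has a five-membered ring. S3 is bonded to N5 on both sides of the arrow. C9 has to reach C8 and S3 has to reach C7, so the two new bonds close the ring, with the bromine ending up on the carbon between the two substituted ring carbons.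

What follows is electronic energy at B3LYP-D3(BJ)/def2-SVP in the gas phase wherever nothing else is named, with each barrier counted from the complex of the two partners. The bond orders are of Wiberg's kind, in the IAO basis.

How many stages does the path have? The path has a single stage.

Where does the transition state lie? The transition state comes at 22% of the stretch of the path in which the bonds change, and judged by how far the bond changes have come, the transition state is early.

The atoms to look at there are C9 and C8, then S3 and C7. 22% into the stretch of the path in which the bonds change, the electronic energy at B3LYP-D3(BJ)/def2-SVP in the gas phase stands at 17.0 kcal/mol above the complex of the two partners; C9-C8 is 2.36 Å long (bond order 0.21), S3-C7 is 2.72 Å long (0.22). The calculation gives a barrier of 17.0 kcal/mol in electronic energy above the complex of the two partners at B3LYP-D3(BJ)/def2-SVP in the gas phase. Beside it stands a barrier of 18.7 kcal/mol in electronic energy above the complex of the two partners at ωB97M-V/def2-TZVP//B3LYP-D3(BJ)/def2-SVP in the gas phase.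

Do C9-C8 and S3-C7 change together or one after the other? At the transition state, S3-C7 and C9-C8 are about equally far along. C9-C8 is half changed at 45% of the stretch of the path in which the bonds change, and S3-C7 is half changed at 49% of that stretch.

The same four atoms, C9, C8, S3 and C7, are the ones to look at again on the far side of the saddle point. 76% into the stretch of the path in which the bonds change, the electronic energy at B3LYP-D3(BJ)/def2-SVP in the gas phase stands at 34.2 kcal/mol below the complex of the two partners; C9-C8 is 1.55 Å long (bond order 1.05), S3-C7 is 2.18 Å long (0.89).

At 76% of that stretch the path is not yet at its end: the energy there lies 39.9 kcal/mol above the minimum at the product end of the path. The calculation finds a reaction energy in electronic energy between the minima at the two ends of the path at B3LYP-D3(BJ)/def2-SVP in the gas phase that comes to -74.1 kcal/mol. On the same geometries the more reliable ωB97M-V/def2-TZVP gives this step a reaction energy of -83.5 kcal/mol.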